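`C1CC1[C:5]#[N+:7][O-:8].c1coc([CH:2]=[S:9])n1`

When the group on C2 is exchanged across four members of one ring-forming reaction, which other quantity changes from member to member along with the barrier?

Every member joins the same molecule, `[O-][N+]#CC1CC1`, to a compound with a carbon-sulfur double bond. The oxazol-2-yl member shows the whole step as drawn: `C1CC1[C:5]#[N+:7][O-:8].c1coc([CH:2]=[S:9])n1>>c1coc([C@@H:2]2[O:8][N:7]=[C:5](C3CC3)[S:9]2)n1`. Two bonds form in it, C5-S9 and O8-C2. Sulfur S9 ends up on C5, the carbon that carries the cyclopropane ring, and the terminal oxygen O8 ends up on C2. S9-C2 drops to a single bond, and C5-N7, drawn triple on the left, is drawn double on the right. The formal charges on N7 and O8 in the drawn reactant are gone in the drawn product. The reacting atoms C2, S9, C5, N7 and O8 form a ring of five atoms at the transition state in all four members.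

The ring size and the atoms that take up the new bonds are thus shared, and the variation sits directly on a reacting atom: C2 holds S9 and takes up the new bond to O8. In the oxazol-2-yl member, `[S:9]=[CH:2]c1ncco1`, C2 is bonded to a carbon of a five-membered ring, the ring carbon that lies between its oxygen and its nitrogen. In the hydrogen member, `[CH2:2]=[S:9]`, C2 is a methylene end with two hydrogens and no carbon substituent. The methoxymethyl member, `COC[CH:2]=[S:9]`, and the ethyl member, `CC[CH:2]=[S:9]`, form a group of their own as drawn: in both, C2 carries a chain attached through a methylene carbon, and the next atom along is oxygen in the methoxymethyl group and a methyl carbon in the ethyl group.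

That leaves two questions open. Where do the four barriers lie, and which other quantity moves with them? Energies need a convention first: unless something else is named, barriers are counted from the separated molecules and given in electronic energy, in the gas phase, at ωB97M-V/def2-TZVP//B3LYP-D3(BJ)/def2-SVP. In rising order of the barrier in electronic energy above the separated molecules at ωB97M-V/def2-TZVP//B3LYP-D3(BJ)/def2-SVP in the gas phase: the hydrogen member, -0.3 kcal/mol; the methoxymethyl member, 0.8 kcal/mol, and the ethyl member, 1.1 kcal/mol, and the oxazol-2-yl member, 1.2 kcal/mol, about the same. Across the series the calculation finds a range of 1.5 kcal/mol between the lowest and the highest value of the barrier in electronic energy above the separated molecules at ωB97M-V/def2-TZVP//B3LYP-D3(BJ)/def2-SVP in the gas phase in the series.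

Does the reaction energy go along with the barrier? In rising order of the reaction energy in electronic energy between the separate, relaxed molecules of the two sides at ωB97M-V/def2-TZVP//B3LYP-D3(BJ)/def2-SVP in the gas phase: the hydrogen member, -51.2 kcal/mol, and the methoxymethyl member, -51.0 kcal/mol, and the ethyl member, -50.5 kcal/mol, about the same; the oxazol-2-yl member, -44.5 kcal/mol.

Next comes the geometry of the saddle point, and the distance to ask about is O8-C2, the new bond at the carbon that bears the varied group. How long is it in each member? In rising order of the length of O8-C2 at the transition state: the hydrogen member, 2.21 Å; the ethyl member, 2.25 Å, and the methoxymethyl member, 2.25 Å, about the same; the oxazol-2-yl member, 2.37 Å.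

A distance is one measure of a forming bond, and its bond order is another. Here, by bond order is meant the Wiberg bond order in the IAO basis, at B3LYP-D3(BJ)/def2-SVP. How far has the other new bond, C5-S9, come in each member? In rising order of the share of its change in bond order that C5-S9 has made at the transition state: the hydrogen member, 23%, and the ethyl member, 24%, and the methoxymethyl member, 24%, about the same; the oxazol-2-yl member, 31%. Back at C2 in the oxazol-2-yl member, O8-C2 stands at 20% of its change in bond order at the transition state of the oxazol-2-yl member. In the same structure, the two forming bonds have made 26% of their change in bond order on average.

How evenly do the two new bonds change in each member? In rising order of the synchronicity at the transition state: the oxazol-2-yl member, 0.79; the hydrogen member, 0.97, and the ethyl member, 0.99, and the methoxymethyl member, 0.99, about the same. Now the pair of new bonds in the remaining members. O8-C2 and C5-S9 are about equally far along at the transition state of the hydrogen member. Among the chain-bearing members, at the transition state of the ethyl member, O8-C2 and C5-S9 are about equally far along, and at the transition state of the methoxymethyl member, O8-C2 and C5-S9 are about equally far along.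

Where on the path from reactants to product do these saddle points stand? The transition state is early in all four members.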